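`C[C:2]1=[CH:5]C[CH:8]=[CH:9]1.FC(F)[CH:3]=[O:1]`

The single change between the two reactions is the group on C2, methyl in one and chloro in the other: what does this change do to the barrier and to the transition state?

The methyl member is `C[C:2]1=[CH:5]C[CH:8]=[CH:9]1.FC(F)[CH:3]=[O:1]>>C[C:2]1=[CH:9][C@@H:8]2C[C@H:5]1[O:1][C@H:3]2C(F)F` and the chloro member is `Cl[C:2]1=[CH:5]C[CH:8]=[CH:9]1.FC(F)[CH:3]=[O:1]>>FC(F)[C@@H:3]1[C@@H:8]2C[C@@H:5]([C:2](Cl)=[CH:9]2)[O:1]1`. In each, the diene runs from C5 through C2 and C9 to C8, and the aldehyde adds across its carbon-oxygen double bond. Two bonds form, C8-C3 and C5-O1. C3-O1, C2-C5 and C8-C9 each drop to a single bond, and C9-C2 rises to a double bond. The varied group stands on C2, an inner carbon of the diene that takes no new partner. C2 is joined directly to C5, which takes the new bond to O1, and it stands two bonds from C8, which takes the new bond to C3.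

The barrier is the opening question. Here the level is ωB97M-V/def2-TZVP//B3LYP-D3(BJ)/def2-SVP in the gas phase, energies are told in electronic energy and a barrier is measured from the separated molecules, save where something else is named. In the calculation, going from the methyl member to the chloro member raises the barrier in electronic energy above the separated molecules at ωB97M-V/def2-TZVP//B3LYP-D3(BJ)/def2-SVP in the gas phase by 1.4 kcal/mol, from 14.9 kcal/mol to 16.3 kcal/mol.

Now the two transition states. The charges are IAO charges and the bond orders are of Wiberg's kind, in the IAO basis, at B3LYP-D3(BJ)/def2-SVP. In each member the reacting atoms form a ring of six atoms, and the shape is exo. C5-O1 closes at the carbon next to the group: how far has it come, and what charges do C5 and O1 carry? Then C8-C3, which closes at the other end of the diene: how far has it come, and what charges do C8 and C3 carry? For both bonds, the two members are about the same in the share of its change in bond order that C8-C3 has made, the share of its change in bond order that C5-O1 has made, the charge on C8, the charge on C5, the charge on C3 and the charge on O1, all at the transition state.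

Within each member, which of the two new bonds has come further? C8-C3 is further along than C5-O1 at the transition state of the methyl member, and at the transition state of the chloro member, C8-C3 is further along than C5-O1. Where on the path does the saddle point stand? The transition state is central in both members.

Where does each step end? At the product side, the reaction energy in electronic energy between the separate, relaxed molecules of the two sides at ωB97M-V/def2-TZVP//B3LYP-D3(BJ)/def2-SVP in the gas phase for the chloro member, -18.2 kcal/mol, is higher than that for the methyl member, -19.3 kcal/mol. A second pair of barriers stands beside the opening one: the barrier in electronic energy above the separated molecules at B3LYP-D3(BJ)/def2-SVP in the gas phase for the methyl member, 10.5 kcal/mol, and that for the chloro member, 10.9 kcal/mol, are about the same.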